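Question: how high is the barrier of the step `CO[C:7](=[CH2:1])/[CH:2]=[CH:4]/C.C[C:3]#[C:6]C#N>>CO[C:7]1=[CH:2][C@@H:4](C)[C:6](C#N)=[C:3](C)[CH2:1]1`, and what fixes the number quoted for it?

Start from the structures. In `[CH2:1]=[C:7](/[CH:2]=[CH:4]/C)OC`, C7 carries the methoxy group and sits between C1, a methylene end, and C2, while C4 at the other end of the chain carries a methyl group. In `C[C:3]#[C:6]C#N`, the two triple-bonded carbons differ: C3 carries a methyl group and C6 the cyano group. Two new bonds must form, C1-C3 and C4-C6, and they close the six-membered ring of `CO[C:7]1=[CH:2][C@@H:4](C)[C:6](C#N)=[C:3](C)[CH2:1]1`. In that ring C7-C2 rises to a double bond. C1-C7 drops to a single bond, C2-C4 drops to a single bond, and C3-C6 drops from a triple to a double bond. As drawn, from left to right, this step is a Diels-Alder reaction with an alkyne as the dienophile.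

Three things stay open. How high does the saddle point of this step stand? How does that height move from one kind of energy to the next? From which starting point is it counted?

Throughout, energies are given in electronic energy at ωB97M-V/def2-TZVP//B3LYP-D3(BJ)/def2-SVP in the gas phase and a barrier is counted from the separated molecules, unless something else is named. The bare electronic energy is the place to begin, and the calculation gives a 23.2 kcal/mol barrier at ωB97M-V/def2-TZVP//B3LYP-D3(BJ)/def2-SVP in the gas phase, in electronic energy, above the separated molecules. The next rung of the ladder is a 24.6 kcal/mol barrier at ωB97M-V/def2-TZVP//B3LYP-D3(BJ)/def2-SVP in the gas phase, in electronic energy with zero-point energy, above the separated molecules. Then comes a 23.9 kcal/mol barrier at ωB97M-V/def2-TZVP//B3LYP-D3(BJ)/def2-SVP in the gas phase, in enthalpy, above the separated molecules. What does the free energy do to the picture? Its first form brings a 36.7 kcal/mol barrier at ωB97M-V/def2-TZVP//B3LYP-D3(BJ)/def2-SVP in the gas phase, in free energy (harmonic, 1 atm), above the separated molecules. The barrier, counted from the separated molecules, rises by 13.5 kcal/mol when free energy (harmonic, 1 atm) takes the place of electronic energy at B3LYP-D3(BJ)/def2-SVP in the gas phase. What happens when the low modes are handled apart? That treatment brings a 37.3 kcal/mol barrier at ωB97M-V/def2-TZVP//B3LYP-D3(BJ)/def2-SVP in the gas phase, in free energy (low modes after Grimme, 1 atm), above the separated molecules.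

One choice remains for the free energy. The standard state of a free energy is the fixed reference to which each species is referred: for dissolved species a fixed molar concentration, for a gas a fixed pressure. On the molar reference the step has a 34.8 kcal/mol barrier at ωB97M-V/def2-TZVP//B3LYP-D3(BJ)/def2-SVP in the gas phase, in free energy (harmonic, 1 M), above the separated molecules. With the low modes handled apart, the same reference brings a 35.4 kcal/mol barrier at ωB97M-V/def2-TZVP//B3LYP-D3(BJ)/def2-SVP in the gas phase, in free energy (low modes after Grimme, 1 M), above the separated molecules.

Where else can the count begin? The step also has a 25.8 kcal/mol barrier at ωB97M-V/def2-TZVP//B3LYP-D3(BJ)/def2-SVP in the gas phase, in electronic energy, above the complex of the two partners. How far apart do the two zeros lie? Counted from the complex of the two partners the barrier in electronic energy at B3LYP-D3(BJ)/def2-SVP in the gas phase is 4.0 kcal/mol higher than counted from the separated molecules. The depth of the complex is no sharp number here: in a double-zeta basis close partners borrow each other's basis functions, and that lowers both the complex and the transition state by a few kcal/mol against the separated molecules. On the molar reference that zero gives a 30.1 kcal/mol barrier at ωB97M-V/def2-TZVP//B3LYP-D3(BJ)/def2-SVP in the gas phase, in free energy (harmonic, 1 M), above the complex of the two partners.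

Where does the step lead? The path has a reaction energy of -52.9 kcal/mol at B3LYP-D3(BJ)/def2-SVP in the gas phase, in electronic energy, between the minima at the two ends of the path. The calculation finds a reaction energy of -56.4 kcal/mol at ωB97M-V/def2-TZVP//B3LYP-D3(BJ)/def2-SVP in the gas phase, in electronic energy, between the minima at the two ends of the path.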